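Student: What can I read off this step from its structures alone, before anyone quotes me a barrier?

Tutor: Take the reaction as drawn: `C/[N:5]=[N+:7](\C)[N-:8]C.C[CH:2]=[CH2:4]>>C[N:5]1[N:7](C)[N:8](C)[C@@H:2](C)[CH2:4]1`. As drawn, from left to right, this step is a 1,3-dipolar cycloaddition of an azimine to an alkene. Start with the groups on the reacting atoms. The azimine `C/[N:5]=[N+:7](\C)[N-:8]C` is a chain of three nitrogens, and each of them carries one methyl group. N5 stands at one end, double-bonded to N7, the middle atom, which bears the formal positive charge. N8 stands at the other end and bears the formal negative charge. The alkene `[CH2:4]=[CH:2]C` is propene: C2 carries a methyl group and one hydrogen, and C4 is a methylene end. Two bonds form, N5-C4 and N8-C2. N5-N7 drops to a single bond, and C4-C2 drops to a single bond. N5, N7, N8, C2 and C4 make up the five-membered ring of the product `C[C@H]1CN(C)N(C)N1C`.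

Every structure stays as optimised in the gas phase; a solvent model changes the energy alone; as its zero a barrier has the separated molecules; one level serves throughout, B3LYP-D3(BJ)/def2-SVP, and the energies are electronic. The barrier of this step is 15.9 kcal/mol in the gas phase, 18.8 kcal/mol in a conductor-like polarizable continuum model of acetonitrile, a shift of +2.9 kcal/mol with the change of medium. With 203 steps of this class counted, eight of ten shifts lie from +1.7 kcal/mol to +6.3 kcal/mol, around a median of +4.1 kcal/mol; this step is one of the counted; it lies within that span. Should a further step of the class come up, its barrier in the gas phase plus 4.1 kcal/mol stands for the one in the conductor-like model of acetonitrile, in most cases within 2.4 kcal/mol (so far does the span reach from its median); what the margin covers is the shift's spread among the counted steps, not a model's error; at 2.4 kcal/mol the margin is over half of the median's 4.1 kcal/mol: the rule says which way the barrier shifts rather than how far. With this step's own numbers the rule reads 15.9 kcal/mol plus 4.1 kcal/mol, or 20.0 kcal/mol; the calculation in the conductor-like model of acetonitrile gives 18.8 kcal/mol, and that leaves 1.2 kcal/mol, inside the margin; with nothing added the gap would be 2.9 kcal/mol.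

How often such an estimate holds was counted on some computed cases of the class; for further cases it may hold less often.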